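The structures are `C12=CO[C@H]3[C@@H]1[C@@](CCC12OCCO1)(c1c[c:9](c(C#C)cc1C3)[O-:5])C#N.[CH3:3][Cl:6]>>[CH3:3][O:5][c:9]1c(cc2c(c1)[C@]1(C#N)CCC3(C4=CO[C@@H]([C@H]14)C2)OCCO3)C#C.[Cl-:6]`. O5 is the anionic oxygen of the substrate and sits on the ring carbon C9. One ring neighbour of C9 bears the ethynyl group, and the other bears a hydrogen. The cyano group and the five-membered ring with its two oxygens belong to the fused frame, and neither stands on a reacting atom or next to one. In the chloromethane, C3 carries three hydrogens and Cl6, and it bears no other group. The change drawn is a halide displacement at carbon by an aryloxide. As drawn, O5-C3 forms and C3-Cl6 breaks, and the chlorine leaves as a chloride ion. What geometry do the three atoms O5, C3 and Cl6 adopt at the transition state, and how long are the two bonds there?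

The reactant side has C3-Cl6 of length 1.81 Å at the reactant end. At the saddle point the optimised structure shows lengths of 2.00 Å for O5-C3 and 2.23 Å for C3-Cl6 at the transition state, with an angle O5-C3-Cl6 of 178° at the saddle. The product side has an O5-C3 distance of 1.43 Å at the product end.

Lengths alone leave the bonding at the transition state open. To put figures on it, bond orders (Wiberg) and charges were computed with GFN2-xTB. How far has each of the two bonds changed at the saddle point? The transition state has a bond order of 0.38 for O5-C3 in the transition structure and a bond order of 0.51 for C3-Cl6. The bond joining the ring to the oxygen has a bond order of 1.35 for C9-O5. Which partner gives up charge? The substrate has given up charge at the transition state, and the chloromethane has taken up charge at the saddle point.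

The height of the step is the last open question. For that, the measure is gas-phase free energy (1 atm, 298 K, low modes treated after Grimme), from the partners' complex, if nothing else is said. The source of the structures and energies is OrbMol v2, which is a neural network potential. How high is the step? The calculation shows a barrier of 17.5 kcal/mol. One initial conformer underlies the barrier. The potential was built to copy ωB97M-V/def2-TZVPD.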